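`CC(=O)[C:5]#[N+:4][O-:6].COC[CH:7]=[CH2:2]`

Student: When these two molecules join, which bonds change, and how high is the climb to the ring?

Tutor: Begin with the bonds. C5-C7 forms and O6-C2 forms, and these two new bonds tie the partners into a ring. Inside the fragments, C5-N4 drops to a double bond and C7-C2 drops to a single bond. To fix names, partner A is `CC(=O)[C:5]#[N+:4][O-:6]`, which bears N4, C5 and O6, and partner B is `[CH2:2]=[CH:7]COC`, which bears C2 and C7.

Now look at what sits next to the reacting atoms. C5 carries an acetyl group. N4 is drawn with a positive formal charge and O6 with a negative one. On the other side, C7 carries a methoxymethyl group, while C2 is an unsubstituted methylene end. In the product `COC[C@@H:7]1[CH2:2][O:6][N:4]=[C:5]1C(C)=O`, the substituted carbon C7 is joined to C5, and the methylene carbon C2 is joined to O6.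

Three things are open. How close have the ends come at the saddle point? How much bonding is there already? Which partner hands over electrons?

At the transition state the reacting atoms form a ring of five atoms. The optimised structure has lengths of 2.20 Å for C5-C7 and 2.29 Å for O6-C2 at the transition state. For scale, the finished ring has C5-C7 at 1.52 Å at the product end of the path and O6-C2 at 1.45 Å.

For the bonding we need a measure: bond orders are Wiberg bond orders in the IAO basis and charges are IAO charges, at B3LYP-D3(BJ)/def2-SVP. On that measure, C5-C7 stands at 32% of its change in bond order at the transition state, and O6-C2 stands at 26% of its change in bond order. The calculation also assigns a synchronicity of 0.89 at the transition state, and along the path the bonds change in one stage. As for where the saddle point lies between the two ends, this is an early transition state.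

On the direction of electron flow, partner A has taken up 0.06 e of charge at the transition state.

What does it cost to bend each partner into shape? Here energies enter, and the convention comes with them: barriers are counted from the complex of the two partners; unless something else is named they are given in free energy (harmonic, 1 atm), in the gas phase, at ωB97M-V/def2-TZVP//B3LYP-D3(BJ)/def2-SVP. Bending the dipole takes 19.4 kcal/mol of electronic energy to distort partner A into its transition-state shape at B3LYP-D3(BJ)/def2-SVP in the gas phase. The alkene needs 6.3 kcal/mol of electronic energy to distort partner B into its transition-state shape at B3LYP-D3(BJ)/def2-SVP in the gas phase. Against these costs stands an electronic interaction energy of -19.3 kcal/mol between the two distorted partners at the transition state at B3LYP-D3(BJ)/def2-SVP in the gas phase.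

How high is the climb itself? The computed result is a 22.3 kcal/mol barrier in free energy (harmonic, 1 atm) above the complex of the two partners at ωB97M-V/def2-TZVP//B3LYP-D3(BJ)/def2-SVP in the gas phase. And where does the step end? Closing the ring comes with a reaction energy of -34.3 kcal/mol in free energy (harmonic, 1 atm) between the minima at the two ends of the path at ωB97M-V/def2-TZVP//B3LYP-D3(BJ)/def2-SVP in the gas phase.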